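Two bonds have to be made in `CC(=O)[C:7](C)=[N+:8]=[N-:5].C[C:6]#[C:9]c1ccco1>>CC(=O)[C@@:7]1(C)[N:8]=[N:5][C:9](c2ccco2)=[C:6]1C`: C7-C6 forms, and N5-C9 forms. Nothing is drawn as broken outright, yet C7-N8 drops to a single bond, and C6-C9, a triple bond on the left, stands as a double bond on the right. The step drawn here, read from left to right, is a 1,3-dipolar cycloaddition of a diazo compound to an alkyne. What do the drawn structures settle? C7 carries a methyl group and the acetyl group, C6 carries a methyl group, and C9 carries the furan ring; C7, N8, N5, C9 and C6 make up the ring of five atoms in the product. In the transition state the reacting atoms also form a ring of five atoms, and the carbonyl of the acetyl group is s-trans to the C7-N8 bond.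

What the drawing leaves open is a height. How far does the saddle point stand above the two separated molecules? And is that one number, or does it depend on the kind of energy, the method and the medium? A claim about height needs its terms fixed. Here, energies are given in electronic energy at ωB97M-V/def2-TZVP//B3LYP-D3(BJ)/def2-SVP in the gas phase and a barrier is counted from the separated molecules, unless something else is named. On these terms the calculation arrives at a barrier of 17.6 kcal/mol in electronic energy above the separated molecules at ωB97M-V/def2-TZVP//B3LYP-D3(BJ)/def2-SVP in the gas phase.

Does the zero-point term matter? Including it brings a barrier of 18.6 kcal/mol in electronic energy with zero-point energy above the separated molecules at ωB97M-V/def2-TZVP//B3LYP-D3(BJ)/def2-SVP in the gas phase. What of enthalpy? The saddle point stands at a barrier of 18.0 kcal/mol in enthalpy above the separated molecules at ωB97M-V/def2-TZVP//B3LYP-D3(BJ)/def2-SVP in the gas phase. And free energy? Here the calculation reaches a barrier of 32.3 kcal/mol in free energy (harmonic, 1 atm) above the separated molecules at ωB97M-V/def2-TZVP//B3LYP-D3(BJ)/def2-SVP in the gas phase. Does the handling of the low modes count for anything? Their treatment brings a barrier of 32.7 kcal/mol in free energy (low modes after Grimme, 1 atm) above the separated molecules at ωB97M-V/def2-TZVP//B3LYP-D3(BJ)/def2-SVP in the gas phase.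

One choice remains inside a free energy. A standard state is the fixed concentration of each dissolved species to which a free energy is referred. Changing that reference brings a barrier of 30.4 kcal/mol in free energy (harmonic, 1 M) above the separated molecules at ωB97M-V/def2-TZVP//B3LYP-D3(BJ)/def2-SVP in the gas phase. With the low-mode treatment, the same reference brings a barrier of 30.8 kcal/mol in free energy (low modes after Grimme, 1 M) above the separated molecules at ωB97M-V/def2-TZVP//B3LYP-D3(BJ)/def2-SVP in the gas phase.

Now hold the geometries fixed and ask what the method alone does. On the geometries optimised at B3LYP-D3(BJ)/def2-SVP, the saddle point's and those of the minima on both sides, the barrier in electronic energy above the separated molecules in the gas phase comes to 14.1 kcal/mol at B3LYP-D3(BJ)/def2-SVP, 22.4 kcal/mol at B3LYP/6-31G(d), 17.6 kcal/mol at B3LYP-D3(BJ)/def2-TZVP, 19.8 kcal/mol at M06-2X/def2-TZVP and 17.6 kcal/mol at ωB97M-V/def2-TZVP. How far does each stand from the level that supplied the geometries? Set against B3LYP-D3(BJ)/def2-SVP, B3LYP/6-31G(d)//B3LYP-D3(BJ)/def2-SVP raises the barrier, counted from the separated molecules, by 8.3 kcal/mol; both barriers are in electronic energy in the gas phase. Next, set against B3LYP-D3(BJ)/def2-SVP, B3LYP-D3(BJ)/def2-TZVP//B3LYP-D3(BJ)/def2-SVP raises the barrier, counted from the separated molecules, by 3.5 kcal/mol; both barriers are in electronic energy in the gas phase. Then, set against B3LYP-D3(BJ)/def2-SVP, M06-2X/def2-TZVP//B3LYP-D3(BJ)/def2-SVP raises the barrier, counted from the separated molecules, by 5.7 kcal/mol; both barriers are in electronic energy in the gas phase.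

What does a surrounding medium do? At B3LYP-D3(BJ)/def2-SVP, in electronic energy, a conductor-like polarizable continuum model of acetonitrile in place of the gas phase raises the barrier, counted from the separated molecules, by 2.4 kcal/mol. A second model gives its own answer: at B3LYP-D3(BJ)/def2-SVP, in electronic energy, the SMD (solvation model based on density) continuum model of acetonitrile in place of the gas phase raises the barrier, counted from the separated molecules, by 2.4 kcal/mol. A second solvent needs checking too: at B3LYP-D3(BJ)/def2-SVP, in electronic energy, a conductor-like polarizable continuum model of toluene in place of the gas phase raises the barrier, counted from the separated molecules, by 1.3 kcal/mol. Its other model remains: at B3LYP-D3(BJ)/def2-SVP, in electronic energy, the SMD (solvation model based on density) continuum model of toluene in place of the gas phase raises the barrier, counted from the separated molecules, by 1.8 kcal/mol.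

Where does the step lead?
The step has a reaction energy of -34.4 kcal/mol in electronic energy between the minima at the two ends of the path at B3LYP-D3(BJ)/def2-SVP in the gas phase. The same step shows a reaction energy of -41.5 kcal/mol in electronic energy between the minima at the two ends of the path at ωB97M-V/def2-TZVP//B3LYP-D3(BJ)/def2-SVP in the gas phase.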